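Let us start with what the drawing gives us. The reactant is `C=[c:8]1[c:4](=O)/[c:6]1=[C:3](\C)O`, a three-membered ring made of C8, C4 and C6, and each ring carbon carries an exocyclic double bond. C8 bears a methylene group, C4 bears the carbonyl oxygen, and C6 is doubly bonded to C3. C3 sits outside the ring and carries a methyl group and a hydroxyl group. The product is `C=[C:8]1[C:3](C)(O)[C:6]1=[C:4]=O`, again a three-membered ring, now made of C8, C3 and C6.

What has to happen to the bonds? C3-C8 forms. C4-C8 breaks. C6-C3 drops to a single bond, and C4-C6 rises to a double bond. C3 ends up inside the ring as a carbon with four single bonds, still holding its methyl and hydroxyl groups, and C4 ends up outside it as the middle carbon of a ketene. The four reacting atoms C3, C6, C4 and C8 form a ring of four atoms at the transition state.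

Someone who sees only these drawings has to commit to a sequence. The forecaster reasoned that the heavily loaded small ring would open readily, so that the old ring bond should stretch ahead of the closure. It thought that the carbonyl at C4 would relax toward the ketene during that stretch. It reasoned that the hydroxyl and methyl groups would steady positive character on C3, and that the ketene oxygen would take up negative character. The new bond was expected to close only once the old one was substantially gone, which should give a profile in two stages. The forecaster expected a saddle point central between the two ends. It reasoned that the relief of the ring and the ketene as a sink should keep the barrier moderate.

Now we walk the path. Two conventions go on the board beforehand: bond orders are Wiberg bond orders in the IAO basis and charges are IAO charges, and energies are given in electronic energy at B3LYP-D3(BJ)/def2-SVP in the gas phase, unless something else is named, and a barrier is counted from the minimum at the reactant end of the path.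

We look at the top of the profile and ask where C8 stands between its two partners: at 51% of the stretch of the path in which the bonds change the electronic energy at B3LYP-D3(BJ)/def2-SVP in the gas phase is 42.2 kcal/mol above the minimum at the reactant end of the path, with C3-C8 at 1.71 Å (bond order 0.60), C4-C8 at 1.50 Å (0.85). On the sequence: the blind forecast that C4-C8 would change before C3-C8 along the path does not hold: along the path C4-C8 lags behind C3-C8. On the location of the saddle point: the forecast that the transition state would be central does not hold: judged by how far the bond changes have come, the transition state is early.

How high is the climb? The calculation gives a 42.2 kcal/mol barrier in electronic energy above the minimum at the reactant end of the path at B3LYP-D3(BJ)/def2-SVP in the gas phase. Single points on the same geometries give a 35.7 kcal/mol barrier in electronic energy above the minimum at the reactant end of the path at ωB97M-V/def2-TZVP//B3LYP-D3(BJ)/def2-SVP in the gas phase. On the height: the blind forecast of 28.0 kcal/mol for the barrier in electronic energy above the minimum at the reactant end of the path at B3LYP-D3(BJ)/def2-SVP in the gas phase lies 14.2 kcal/mol under the calculated value.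

Next we go to the product end of the stretch and look at the same two distances around C8: at 100% of the stretch of the path in which the bonds change the electronic energy at B3LYP-D3(BJ)/def2-SVP in the gas phase is 16.5 kcal/mol above the minimum at the reactant end of the path, with C3-C8 at 1.45 Å (bond order 0.98), C4-C8 at 2.18 Å (0.12). On the shape of the profile between these ends: the blind forecast that the path would run in two stages does not hold: the path has a single stage.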